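Bonds to track in `CC(C)C/[C:9]([CH2:6]C(C)C)=[O+:7]/[O-:1]>>CC(C)C/[C:9](=[CH:6]\C(C)C)[O:7][OH:1]`: H6-O1 has to be made, H6-C6 has to be broken. As drawn, from left to right, this step is a 1,4-shift of a hydrogen from the syn alkyl group of a carbonyl oxide to its end oxygen. The reactant is `CC(C)C[C:9]([CH2:6]C(C)C)=[O+:7][O-:1]`, a carbonyl oxide. C9 is the carbonyl carbon, doubly bonded to O7, and O7 carries the end oxygen O1. As drawn, O7 has a formal positive charge and O1 a formal negative one. C9 bears two isobutyl groups. The one that reacts is joined through C6, a methylene carbon holding H6, one other hydrogen and an isopropyl group. Counting from C6 through C9 and O7, O1 is the fourth atom of the chain. The product is `CC(C)/[CH:6]=[C:9](\CC(C)C)[O:7][OH:1]`, a vinyl hydroperoxide. C6-C9 rises to a double bond and C9-O7 drops to a single bond. O1 now bears the former H6, and C6 now bears one hydrogen and the isopropyl group. Both formal charges are gone. The two barriers told here count from the reactant at its lowest located minimum; in this class one molecule passes through the saddle point; all at B3LYP-D3(BJ)/def2-SVP in the gas phase, the geometries and harmonic frequencies too. To the electronic barrier is added the change in zero-point energy, the energy that a molecule's vibrations keep even at absolute zero. -2.8 kcal/mol: that is the correction of this step, whose barrier is 16.7 kcal/mol in electronic energy and 13.9 kcal/mol with zero-point energy. 52 steps of the class are counted: their median correction is -2.7 kcal/mol, and four of five run from -3.1 kcal/mol to -2.4 kcal/mol; this step's correction lies inside that range. Taking 2.7 kcal/mol off the electronic barrier of each of these steps gave the one with zero-point energy to within 0.4 kcal/mol in at least four cases in five: the margin to keep. For this step the median correction gives 14.0 kcal/mol, the computed barrier 13.9 kcal/mol: a gap of 0.1 kcal/mol, inside the margin.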